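`COc1ccc([C@@:9]2(C)[CH:7]=[CH:1][CH2:6]2)cc1>>COc1ccc(/[C:9](C)=[CH:7]\[CH:1]=[CH2:6])cc1`

`C[C@@:9]1(c2cccc([N+](=O)[O-])c2)[CH:7]=[CH:1][CH2:6]1>>C/[C:9](c1cccc([N+](=O)[O-])c1)=[CH:7]/[CH:1]=[CH2:6]`

As drawn, from left to right, either reaction is an electrocyclic ring opening of a cyclobutene.

Same in both: the core, a four-membered carbon ring with one double bond, in which one ring carbon carries a methyl group and an aryl group. The atom labels carry across the pair. C9 is that substituted carbon, bonded within the ring to C7 and C6. C7 and C1 share the ring double bond, and C6 is the ring methylene, joined to C1 and C9.

The bond changes are shared as well. C9-C6 breaks, and that opens the ring. No bond forms between atoms that were apart. C9-C7 rises to a double bond, C1-C6 rises to a double bond, and C7-C1 drops to a single bond.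

What differs is the aryl group on C9. The 4-methoxyphenyl member has a methoxy group para to the aryl ring's bond to C9; the 3-nitrophenyl member has a nitro group meta to that bond. The changed aryl group therefore sits directly on C9, an atom that loses a bond, while its methoxy or nitro group lies further off, on the aryl ring.

Each product is an open-chain diene: the chain runs C9, C7, C1, C6, ends in a methylene at C6, and keeps the methyl and the aryl group on C9.

No structure is optimised anew in the solvent model: the geometries are the gas-phase ones; every barrier below is an electronic energy at B3LYP-D3(BJ)/def2-SVP; either member's barrier starts from the reactant at its lowest located minimum; two barriers that lie 1.0 kcal/mol or less apart count as too close to call.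

In the gas phase, the 4-methoxyphenyl member has a barrier of 33.5 kcal/mol and the 3-nitrophenyl member one of 32.7 kcal/mol; with 0.8 kcal/mol between the two, the barriers are too close to call.

In a conductor-like polarizable continuum model of acetonitrile the calculation gives 33.4 kcal/mol for the 4-methoxyphenyl member and 32.3 kcal/mol for the 3-nitrophenyl member; between the two lies a gap of 1.1 kcal/mol, the 3-nitrophenyl member being the lower.

Between the gas phase and the conductor-like model of acetonitrile the two barriers move by -0.1 kcal/mol (the 4-methoxyphenyl member) and -0.4 kcal/mol (the 3-nitrophenyl member); the 3-nitrophenyl member's barrier less the 4-methoxyphenyl member's makes a gap of -0.8 kcal/mol before the change and of -1.1 kcal/mol after, a move of 0.3 kcal/mol.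

Taking the counted pairs of the class together, 177 pairs of 120 reactions, a single barrier moves by a median of 0.2 kcal/mol, the gap of a pair by a median of 0.2 kcal/mol, signs left aside; eight of ten gaps keep within 0.4 kcal/mol; of the 110 pairs whose gap is called in the gas phase, the order is kept in the conductor-like model of acetonitrile by 108, turned round by none and too close to call for 2; this pair is among those counted.

With a further pair of the class in view, the gap in the gas phase stands for the gap in the conductor-like model of acetonitrile, give or take 0.4 kcal/mol in eight cases of ten; a single barrier moves no further here than a gap: 0.2 kcal/mol in the median against 0.2 kcal/mol; these numbers are on the change of medium alone, not on how true the continuum model is.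

With 0.3 kcal/mol, the move of this pair's gap lies within the 0.4 kcal/mol that eight of ten keep; in the gas phase the two are too close to call; in the conductor-like model of acetonitrile the 3-nitrophenyl member has the lower barrier.

How often such an estimate holds was counted on some computed cases of the class; for further cases it may hold less often.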